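`O=[N+]([O-])c1cccc([C:6]([CH2:8][O:3][CH:9]=[CH2:4])=[CH2:1])c1`

A benzene ring with a nitro group carries C6, and one ring carbon stands between the carbon that bears the nitro group and the carbon that bears C6. C6 is doubly bonded to C1, a methylene end. The other neighbour of C6 is the methylene carbon C8, which holds the ether oxygen O3. Beyond O3 lies C9, a carbon with one hydrogen, doubly bonded to C4, a second methylene end. Neither C1 nor C4 carries any group but hydrogen. The reaction as drawn is `O=[N+]([O-])c1cccc([C:6]([CH2:8][O:3][CH:9]=[CH2:4])=[CH2:1])c1>>O=[N+]([O-])c1cccc([C:6](=[CH2:8])[CH2:1][CH2:4][CH:9]=[O:3])c1`.

Read across the arrow, C4-C1 forms and O3-C8 breaks. In the same step C9-O3 rises to a double bond, C8-C6 rises to a double bond, C4-C9 drops to a single bond and C6-C1 drops to a single bond. C9 ends up as the carbon of an aldehyde group, C8 becomes a methylene end on C6, and the benzene ring with its nitro group stays on C6.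

The step drawn here, read from left to right, is a Claisen-type [3,3]-sigmatropic rearrangement of an allyl vinyl or allyl aryl ether, sulfide or amine.

In the calculation the reacting atoms at the transition state form a ring of six atoms, a chair. The drawing itself shows no height and no place for that transition state. The path has a single stage. Unless the sentence names something else, read every energy as electronic energy at B3LYP-D3(BJ)/def2-SVP in the gas phase and every barrier as measured from the minimum at the reactant end of the path. Charges are IAO charges and bond orders are Wiberg bond orders in the IAO basis.

Where on the path does the transition state lie? The transition state lies at 41% of the stretch of the path in which the bonds change. The atoms to watch in the calculation are C4 and C1, O3 and C8: 41% of the way along the stretch of the path in which the bonds change, the electronic energy at B3LYP-D3(BJ)/def2-SVP in the gas phase lies 24.9 kcal/mol above the minimum at the reactant end of the path; C4-C1 measures 2.31 Å (bond order 0.33), O3-C8 measures 1.89 Å (0.46).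

How high is the climb to the transition state? The calculation finds a barrier that comes to 24.9 kcal/mol above the minimum at the reactant end of the path, in electronic energy at B3LYP-D3(BJ)/def2-SVP in the gas phase. Beside it stands a barrier that comes to 29.1 kcal/mol above the minimum at the reactant end of the path, in electronic energy at ωB97M-V/def2-TZVP//B3LYP-D3(BJ)/def2-SVP in the gas phase.

How far along in bond order is the pair C4-C1 and O3-C8 at the transition state? At the transition state the two forming and breaking bonds stand, on average, at 42% of their change in bond order; under 40% counts as early and over 60% as late, so it is central; the per cent of the stretch measures something else, the place on the way.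

What do C4-C1 and O3-C8 measure further along the path? 99% of the way along the stretch of the path in which the bonds change, the electronic energy at B3LYP-D3(BJ)/def2-SVP in the gas phase lies 5.9 kcal/mol below the minimum at the reactant end of the path; C4-C1 measures 1.62 Å (bond order 0.93), O3-C8 measures 2.40 Å (0.04). From the point at 99% of that stretch the energy has 11.5 kcal/mol yet to fall to the minimum at the product end of the path. The calculation gives a reaction energy of -17.4 kcal/mol between the minima at the two ends of the path, in electronic energy at B3LYP-D3(BJ)/def2-SVP in the gas phase.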